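What actually happens in this step, `CC(C)CC1([S@H+:2][SiH2-:7])CC1>>CC(C)CC1([S:2][SiH3:7])CC1`, and how high is its barrier?

Start with the bonds that have to be made and broken: Si7-H2 forms and S2-H2 breaks. H2 is the atom that changes partner. The step drawn here, read from left to right, is a shift of a hydrogen from sulfur to silicon in the Lewis adduct of a silylene with a single thiol molecule, the second half of the insertion into the S-H bond, computed in the gas phase.

You can do the bookkeeping from the drawing alone. On the left, S2 holds three partners: H2, Si7 and a ring carbon. S2 bears a formal positive charge and Si7 bears a formal negative charge. Count the hydrogens: sulfur has one on the left and none on the right, while silicon has two on the left and three on the right. On the right, S2 holds two partners, Si7 and the same ring carbon, and both formal charges are gone. Si7-S2 is drawn as a single bond on both sides, and the carbon-sulfur bond is drawn alike on both sides too. The rest of the molecule is also unchanged in the drawing: a three-membered carbon ring, with one ring carbon bearing a branched four-carbon chain. That same ring carbon carries the sulfur.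

Now we walk along the path from left to right, and two conventions come along. Unless something else is named, an energy here is an electronic energy at B3LYP-D3(BJ)/def2-SVP in the gas phase and a barrier is counted from the minimum at the reactant end of the path. The charges are IAO charges and the bond orders are of Wiberg's kind, in the IAO basis.

Keep your eye on three atoms, S2, H2 and Si7, and begin with the distances from H2 to its two neighbours. Once 8% of the stretch of the path in which the bonds change lies behind, the electronic energy at B3LYP-D3(BJ)/def2-SVP in the gas phase has come to 9.0 kcal/mol above the minimum at the reactant end of the path; Si7-H2 measures 2.24 Å (bond order 0.07), S2-H2 measures 1.37 Å (0.89).

Where does the transition state lie? The transition state comes at 61% of the stretch of the path in which the bonds change.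

How high does it stand? The calculation finds a barrier that comes to 13.1 kcal/mol in electronic energy above the minimum at the reactant end of the path at B3LYP-D3(BJ)/def2-SVP in the gas phase. Right beside it stands a barrier that comes to 17.5 kcal/mol in electronic energy above the minimum at the reactant end of the path at ωB97M-V/def2-TZVP//B3LYP-D3(BJ)/def2-SVP in the gas phase.

How far have the forming and breaking bonds changed at that saddle point? At the transition state the two forming and breaking bonds stand, on average, at 58% of their change in bond order; under 40% counts as early and over 60% as late, so it is central; the per cent of the stretch measures something else, the place on the way. Along the path the bonds change in one stage.

Now take Si7-H2 and S2-H2 once more, and read both lengths and both bond orders side by side. Once 73% of the stretch of the path in which the bonds change lies behind, the electronic energy at B3LYP-D3(BJ)/def2-SVP in the gas phase has come to 12.3 kcal/mol above the minimum at the reactant end of the path; Si7-H2 measures 1.57 Å (bond order 0.69), S2-H2 measures 1.76 Å (0.29). From the point at 73% of that stretch the energy has 58.1 kcal/mol yet to fall to the minimum at the product end of the path. The step has a -45.8 kcal/mol reaction energy in electronic energy between the minima at the two ends of the path at B3LYP-D3(BJ)/def2-SVP in the gas phase.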